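What has to happen in `CC[C:9]1=[CH:1][CH2:5]S[CH2:3]1>>CC[c:9]1[cH:1][cH:5]s[cH:3]1.[H][H]`, and how high is the barrier for it?

Start with the bonds that have to be made and broken. H5-H3 forms, H5-C5 breaks and C3-H3 breaks: two bonds to carbon are lost and one bond between two hydrogens is made. Now see where those hydrogens stand. The reactant `CC[C:9]1=[CH:1][CH2:5]S[CH2:3]1` is a five-membered ring of four carbons and one sulfur. C5 and C3 are the two carbons bonded to sulfur, and each carries two hydrogens as drawn; H5 is one of those on C5 and H3 is one of those on C3. The other two ring carbons are C1, which bears one hydrogen, and C9, which bears the ethyl group and no hydrogen. The ring's one double bond is C1-C9.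

Next, do the bookkeeping at each carbon. C5 gives up H5, so it needs a further bond, and its neighbour C1 supplies it: C5-C1 rises to a double bond. C3 gives up H3, and the same reasoning applies at its neighbour C9: C9-C3 rises to a double bond. C1 and C9 now each have one bond to spare, so C1-C9 drops to a single bond. Check the count: in the product, C5 and C3 each hold one hydrogen, sulfur and a double bond, C1 keeps its hydrogen and C9 keeps the ethyl group. The ring in `CCc1ccsc1` therefore still has its five atoms, now with two double bonds, and the two hydrogens leave as `[H][H]`. Sulfur keeps both its ring bonds, and nothing changes in the ethyl group. All of this is one step, with one saddle point between the reactant and the products.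

Each number in a solvent rests on single points at the gas-phase geometries, in electronic energy at B3LYP-D3(BJ)/def2-SVP, and is set against the gas phase; the barrier is counted from the minimum at the reactant end of the path; up to 0.5 kcal/mol counts as about the same. For this step the calculation finds a barrier of 60.5 kcal/mol in the gas phase. With the conductor-like model, acetonitrile raises the barrier by 0.3 kcal/mol; toluene raises it by 0.2 kcal/mol: both count as about the same as in the gas phase. With SMD, acetonitrile raises the barrier by 0.7 kcal/mol; toluene raises it by 0.7 kcal/mol. For each solvent the two continuum models, the conductor-like one and SMD, give barriers within 0.5 kcal/mol of each other. The charges are IAO charges. The named atoms are the ring carbons C1, C3, C5 and C9 and the hydrogens H3 and H5, and the bonds that change at them are H5-H3, H5-C5, C3-H3, C5-C1, C9-C3 and C1-C9. Signs aside, the named atoms bear 0.36 e less charge at the transition state than at the reactant end of the path. Take 100 steps computed alike whose named atoms bear over 0.10 e less charge, signs aside, at the transition state: acetonitrile in the conductor-like model lowers the barrier in 31 of them, leaves it about the same in 35 and raises it in 34; this step is among the 35 with about the same barrier; in SMD acetonitrile raises this step's barrier.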